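`CS(=O)(=O)[N:2]=[N+:7]=[N-:5].C[CH:9]=[CH2:8]`

Student: What happens to this ring closure when the methyl group on C9 is replaced by a methylcarbamoyl group?

Tutor: Start with what stays the same. Both reactions use the same partner, `CS(=O)(=O)[N:2]=[N+:7]=[N-:5]`, with its sulfonyl group on N2 and its chain of three nitrogens, N2, N7 and N5. The methyl member is drawn as `CS(=O)(=O)[N:2]=[N+:7]=[N-:5].C[CH:9]=[CH2:8]>>CS(=O)(=O)[N:2]1[N:7]=[N:5][C@H:9](C)[CH2:8]1`, and the methylcarbamoyl member is drawn as `CS(=O)(=O)[N:2]=[N+:7]=[N-:5].CNC(=O)[CH:9]=[CH2:8]>>CNC(=O)[C@H:9]1[N:5]=[N:7][N:2](S(C)(=O)=O)[CH2:8]1`. Look at what the two drawings share. N2-C8 forms and N5-C9 forms, and N2, N7, N5, C9 and C8 end up in a ring of five atoms. C8-C9 drops to a single bond, and N2-N7 drops to a single bond.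

The one change is the group on C9, and C9 is an atom that gains a bond. The change therefore sits directly on a reacting atom, with C8 at the other end of the old double bond. That leaves three questions. How high is each barrier? What happens at the bond that closes on C9? What happens at the far end, on C8 and N2?

One convention comes in here: unless the sentence names something else, read every energy as electronic energy at ωB97M-V/def2-TZVP on geometries from B3LYP-D3(BJ)/def2-SVP in the gas phase and every barrier as measured from the separated molecules. In the calculation, from the methyl member to the methylcarbamoyl member the barrier in electronic energy above the separated molecules at ωB97M-V/def2-TZVP//B3LYP-D3(BJ)/def2-SVP in the gas phase goes down by 4.9 kcal/mol, from 19.4 kcal/mol to 14.5 kcal/mol. A second pair of figures stands beside these: the barrier in electronic energy above the separated molecules at B3LYP-D3(BJ)/def2-SVP in the gas phase for the methylcarbamoyl member, 6.8 kcal/mol, is lower than that for the methyl member, 12.7 kcal/mol.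

Now look at each member's transition state, where the reacting atoms form a ring of five atoms. Bond orders are Wiberg bond orders in the IAO basis and charges are IAO charges, at B3LYP-D3(BJ)/def2-SVP. The transition state is early in both members.

Begin with N5-C9, the bond that closes on the carbon carrying the group, and with N5 at its end. Here the two members are about the same in the share of its change in bond order that N5-C9 has made and the charge on N5, all at the transition state. Then comes the bond at the other end: how far has N2-C8 come? The share of its change in bond order that N2-C8 has made at the transition state of the methyl member, 33%, is smaller than that at the transition state of the methylcarbamoyl member, 40%.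

Where does the step end? For the two products, the reaction energy in electronic energy between the separate, relaxed molecules of the two sides at ωB97M-V/def2-TZVP//B3LYP-D3(BJ)/def2-SVP in the gas phase for the methyl member, -31.4 kcal/mol, and that for the methylcarbamoyl member, -30.7 kcal/mol, are about the same.

Next, the charges on the carbons of the old double bond. At C9, the atom bearing the group, the charge on C9 at the transition state of the methylcarbamoyl member, -0.22 e, is more negative than that at the transition state of the methyl member, -0.11 e. At the methylene end, the charge on C8 at the transition state of the methylcarbamoyl member, -0.20 e, is more positive than that at the transition state of the methyl member, -0.24 e. What about N2, the nitrogen that meets C8? The charge on N2 at the transition state of the methylcarbamoyl member, -0.42 e, is more positive than that at the transition state of the methyl member, -0.46 e.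

Does the charge on N2 go along with the barrier in this pair?

In this pair the lower barrier in electronic energy above the separated molecules at ωB97M-V/def2-TZVP//B3LYP-D3(BJ)/def2-SVP in the gas phase goes with the less negative charge on N2 at the transition state.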